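Note to self, start with what is drawn: `[CH2:4]=[N+:5]=[N-:9].C/[CH:1]=[CH:8]/C1CCCC1>>C[C@H:1]1[CH2:4][N:5]=[N:9][C@@H:8]1C1CCCC1`. C1 carries a methyl group and C8 carries a cyclopentyl ring, and these two groups sit trans across the C1-C8 double bond. Each alkene carbon keeps one hydrogen. The other partner has no substituent at all: C4 is a bare methylene end bonded to N5, and N9 is the terminal nitrogen. C4-C1 forms on the methyl side and N9-C8 forms on the cyclopentyl side. C1-C8 drops to a single bond, and C4-N5 drops to a single bond. The product ring has five atoms: C1, C4, N5, N9 and C8. The step drawn here, read from left to right, is a 1,3-dipolar cycloaddition of a diazo compound to an alkene.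

How high should the climb be? The forecaster reasoned that the gap between the filled frontier orbital of the diazo compound and the empty orbital of the alkene would set the rate. It reasoned that the methyl and cyclopentyl groups would raise that empty orbital and widen the gap. It expected an alkene with no activating group to be among the slower partners, with a barrier clearly above that of a terminal or electron-poor alkene. The forecaster also reasoned that trading two pi bonds for two new sigma bonds would release energy. It expected the five-membered ring to trim that gain.

For the energies, the level is ωB97M-V/def2-TZVP//B3LYP-D3(BJ)/def2-SVP in the gas phase, the energies are given in electronic energy and a barrier is counted from the separated molecules, unless something else is named. The saddle point stands at a barrier of 19.1 kcal/mol in electronic energy above the separated molecules at ωB97M-V/def2-TZVP//B3LYP-D3(BJ)/def2-SVP in the gas phase. On the height of the climb, the blind forecast of 23.0 kcal/mol for the barrier in electronic energy above the separated molecules at ωB97M-V/def2-TZVP//B3LYP-D3(BJ)/def2-SVP in the gas phase came out 3.9 kcal/mol too high.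

Where does the count start? The two partners also form a complex, which gives a second place to begin. Starting from that complex, the calculation has a barrier of 22.8 kcal/mol in electronic energy above the complex of the two partners at ωB97M-V/def2-TZVP//B3LYP-D3(BJ)/def2-SVP in the gas phase. For the distance between the two zeros, counted from the complex of the two partners the barrier in electronic energy at B3LYP-D3(BJ)/def2-SVP in the gas phase is 5.1 kcal/mol higher than counted from the separated molecules. The depth of the complex is no sharp number here: in a double-zeta basis close partners borrow each other's basis functions, and that lowers both the complex and the transition state by a few kcal/mol against the separated molecules.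

Now the functionals, on unchanged structures: keeping the structures of the saddle point and of the minima on both sides as B3LYP-D3(BJ)/def2-SVP gave them, the barrier in electronic energy above the separated molecules in the gas phase is 15.0 kcal/mol at B3LYP-D3(BJ)/def2-SVP, 17.9 kcal/mol at M06-2X/6-311+G(d,p), 16.3 kcal/mol at M06-2X/6-31G(d), 20.9 kcal/mol at ωB97X-D/def2-TZVP and 19.1 kcal/mol at ωB97M-V/def2-TZVP. Taken one at a time, in electronic energy in the gas phase, the change from B3LYP-D3(BJ)/def2-SVP to M06-2X/6-31G(d)//B3LYP-D3(BJ)/def2-SVP raises the barrier, counted from the separated molecules, by 1.3 kcal/mol. Likewise, in electronic energy in the gas phase, the change from B3LYP-D3(BJ)/def2-SVP to M06-2X/6-311+G(d,p)//B3LYP-D3(BJ)/def2-SVP raises the barrier, counted from the separated molecules, by 2.9 kcal/mol. And finally, in electronic energy in the gas phase, the change from B3LYP-D3(BJ)/def2-SVP to ωB97X-D/def2-TZVP//B3LYP-D3(BJ)/def2-SVP raises the barrier, counted from the separated molecules, by 5.9 kcal/mol.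

Where does the step lead? The step has a reaction energy of -39.1 kcal/mol in electronic energy between the separate, relaxed molecules of the two sides at ωB97M-V/def2-TZVP//B3LYP-D3(BJ)/def2-SVP in the gas phase. The blind forecast of -31.0 kcal/mol for the reaction energy in electronic energy between the separate, relaxed molecules of the two sides at ωB97M-V/def2-TZVP//B3LYP-D3(BJ)/def2-SVP in the gas phase came out 8.1 kcal/mol too high. The path shows a reaction energy of -35.3 kcal/mol in electronic energy between the minima at the two ends of the path at ωB97M-V/def2-TZVP//B3LYP-D3(BJ)/def2-SVP in the gas phase. The geometry's own level gives a reaction energy of -28.4 kcal/mol in electronic energy between the minima at the two ends of the path at B3LYP-D3(BJ)/def2-SVP in the gas phase.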